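The ring `C[c:3]1[n:4][cH:10][cH:2][n:6][n:5]1` carries a methyl group on C3, and the ring atom across from it, C2, bears a hydrogen. Beside C3 stand the two nitrogens N4 and N5; beside C2 stand C10 and N6. The alkene `O=C/[CH:7]=[CH:11]/C(F)(F)F` carries an aldehyde group on C7 and a trifluoromethyl group on C11, and each of these two carbons also bears one hydrogen. Drawn with labels, the reaction is `C[c:3]1[n:4][cH:10][cH:2][n:6][n:5]1.O=C/[CH:7]=[CH:11]/C(F)(F)F>>C[C@@:3]12[N:4]=[CH:10][C@@H:2]([N:6]=[N:5]1)[C@H:7](C=O)[C@H:11]2C(F)(F)F`.

Which atoms join? Two bonds form: C3-C11 forms, and C2-C7 forms in the same step. The carbon with the methyl group is joined to the carbon with the trifluoromethyl group, and the carbon with the hydrogen is joined to the carbon with the aldehyde group.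

What becomes of the ring? No atom leaves it, and no bond breaks outright. C3 ends with four single bonds, to the methyl carbon, N4, N5 and C11. C2 ends with four single bonds as well, to its hydrogen, C10, N6 and C7. C3-N4, C3-N5, C10-C2 and N6-C2 drop to single bonds. N5-N6 rises to a double bond, and N4-C10 rises to a double bond.

What becomes of the alkene? C11-C7 drops to a single bond, and C7 and C11 keep their aldehyde and trifluoromethyl groups.

What is the product? The structure `C[C@@:3]12[N:4]=[CH:10][C@@H:2]([N:6]=[N:5]1)[C@H:7](C=O)[C@H:11]2C(F)(F)F` has C3 and C2 as bridgeheads, linked by three bridges of two atoms each: N4 with C10, N5 with N6, and C11 with C7. Any two bridges and the bridgeheads make a six-membered ring, and the product holds three such rings.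

How high is the barrier of this one step?

Each number in a solvent rests on single points at the gas-phase geometries, in electronic energy at B3LYP-D3(BJ)/def2-SVP, and is set against the gas phase; the barrier is counted from the complex of the two partners; up to 0.5 kcal/mol counts as about the same. The calculation finds a barrier of 26.0 kcal/mol in the gas phase. In the conductor-like model acetonitrile lowers the barrier by 0.4 kcal/mol and toluene lowers it by 0.2 kcal/mol: both count as about the same as in the gas phase. In SMD acetonitrile raises the barrier by 0.2 kcal/mol and toluene raises it by 0.9 kcal/mol: the first counts as about the same as in the gas phase. For toluene SMD leaves the barrier 1.1 kcal/mol above the conductor-like model's, the larger of the two gaps between the models.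

By charge is meant the IAO charge. The labelled atoms are the six ring atoms C3, N4, C10, C2, N6 and N5 and the two alkene carbons C7 and C11, and at them C3-C11 and C2-C7 form, C11-C7, C3-N4, C3-N5, C10-C2 and N6-C2 drop to single bonds, and N5-N6 and N4-C10 rise to double bonds. At the transition state the labelled atoms bear about as much charge, signs aside, as at the reactant end of the path. Of every 100 steps computed alike whose labelled atoms bear about as much charge, signs aside, at the transition state, acetonitrile in the conductor-like model lowers the barrier in 51, leaves it about the same in 33 and raises it in 16: this step is one of the 33 with about the same barrier; in SMD acetonitrile leaves this step's barrier about the same.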